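The bond to be made in `O=[C:3]=[CH:5]/[CH:9]=[CH:1]\[CH:7]=[CH:4]\C1CCC1>>O=[C:3]1[CH:5]=[CH:9][CH:1]=[CH:7][C@H:4]1C1CCC1` is C3-C4, joining the two ends of an open chain, and no bond between two atoms has to be broken outright. The step drawn here, read from left to right, is a six-electron ring closure of a dienylketene to a cyclohexa-2,4-dienone. The reactant holds six chain carbons in the sequence C3, C5, C9, C1, C7, C4. C3 is the central carbon of the ketene: it carries the oxygen by a double bond and is doubly bonded to C5, which bears one hydrogen. A single bond links C5 to C9. C9 and C1 each bear one hydrogen and share a double bond, drawn cis, with C5 and C7 on the same side of it. A single bond links C1 to C7, and C7 is doubly bonded to C4. C4, the other end of the chain, bears one hydrogen and a cyclobutyl group, drawn trans to C1 across that double bond. In the step, C3-C5 drops to a single bond, C5-C9 rises to a double bond, C9-C1 drops to a single bond, C1-C7 rises to a double bond, and C7-C4 drops to a single bond. The product has a new six-membered carbon ring, closed by C3-C4: C3 is now a ring ketone carbon, and C4 is a stereocentre bearing hydrogen and the cyclobutyl group, drawn as one configuration. The class here is one where one molecule passes through the saddle point; the barriers stand above the minimum at the reactant end of the path, and B3LYP-D3(BJ)/def2-SVP supplied energies, geometries and harmonic frequencies, for an ideal gas at 298.15 K and 1 atm. Three terms lead from the electronic barrier to the free energy of activation: zero-point energy, thermal enthalpy, and minus the temperature times the entropy, each as a change. This step's barrier goes from 6.0 kcal/mol in electronic energy to 7.3 kcal/mol in free energy: by +1.3 kcal/mol. +1.0 kcal/mol is the median correction over 67 of the class's steps, and +0.6 kcal/mol to +1.3 kcal/mol holds four in five of them; the step told here lies at the upper end of that range. To estimate a further step of this class, add 1.0 kcal/mol to its electronic barrier and expect to be within 0.4 kcal/mol, as for at least four in five counted steps. 6.0 kcal/mol plus 1.0 kcal/mol makes 7.0 kcal/mol; computed: 7.3 kcal/mol; the gap, 0.3 kcal/mol, lies inside the margin.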